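I begin with the groups. The left partner is `CC[C:4]#[N+:6][S-:8]`. An ethyl group sits on C4, N6 carries the formal positive charge, and S8, the end atom, carries the formal negative charge. The other partner is `C[N:9]=[CH2:3]`. A methyl group sits on N9, and C3 is a methylene end. The right side is `CC[C:4]1=[N:6][S:8][N:9](C)[CH2:3]1`. The product holds a five-membered ring. Two bonds form: C4-C3 and S8-N9. C3-N9 drops to a single bond. C4-N6 is drawn triple on the left and double on the right.

As drawn, from left to right, this step is a 1,3-dipolar cycloaddition of a nitrile sulfide to an imine. This way round is one of two ways in which these two partners could add; calculation alone does not settle which way such partners take in an experiment.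

Now I ask the energy question. How high is the saddle point between these two ends? From which starting point do I count it? How much does the answer depend on the method? I take these in turn, and I fix a convention before any number: unless something else is named, barriers are counted from the separated molecules and given in electronic energy, in the gas phase, at ωB97M-V/def2-TZVP//B3LYP-D3(BJ)/def2-SVP. This step has a barrier of 16.5 kcal/mol above the separated molecules, in electronic energy at ωB97M-V/def2-TZVP//B3LYP-D3(BJ)/def2-SVP in the gas phase.

That is one zero. The two partners also form a complex, a minimum at the reactant end of the path. I take that as a second zero. The same saddle point carries a barrier of 22.9 kcal/mol above the complex of the two partners, in electronic energy at ωB97M-V/def2-TZVP//B3LYP-D3(BJ)/def2-SVP in the gas phase. So I have two correct numbers for one structure. How far apart do the two zeros lie at the level of the geometries? Counted from the complex of the two partners the barrier in electronic energy at B3LYP-D3(BJ)/def2-SVP in the gas phase is 8.4 kcal/mol higher than counted from the separated molecules. Keep basis-set superposition in mind: with a double-zeta basis, partners that sit close use each other's basis functions, so the complex and the saddle point both come out a few kcal/mol too low relative to the separated molecules.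

I move on to the method now. I keep the structures and change only the level. What does each level give? Level after level on the same structures (the saddle point and the minima on both sides, from B3LYP-D3(BJ)/def2-SVP), the barrier in electronic energy above the separated molecules in the gas phase reads 10.5 kcal/mol at B3LYP-D3(BJ)/def2-SVP, 18.3 kcal/mol at B3LYP/6-31G(d), 9.7 kcal/mol at PBE0-D3(BJ)/def2-SVP, 11.8 kcal/mol at PBE0-D3(BJ)/def2-TZVP and 16.5 kcal/mol at ωB97M-V/def2-TZVP. I take the shifts one at a time, each against the level of the geometries. I begin with the widest of the three. In electronic energy in the gas phase, the change from B3LYP-D3(BJ)/def2-SVP to B3LYP/6-31G(d)//B3LYP-D3(BJ)/def2-SVP raises the barrier, counted from the separated molecules, by 7.8 kcal/mol. The next pair keeps the basis set and changes the functional. In electronic energy in the gas phase, the change from B3LYP-D3(BJ)/def2-SVP to PBE0-D3(BJ)/def2-SVP//B3LYP-D3(BJ)/def2-SVP moves the barrier, counted from the separated molecules, by 0.8 kcal/mol: the two values count as about the same. The last pair changes both. In electronic energy in the gas phase, the change from B3LYP-D3(BJ)/def2-SVP to PBE0-D3(BJ)/def2-TZVP//B3LYP-D3(BJ)/def2-SVP raises the barrier, counted from the separated molecules, by 1.3 kcal/mol.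

One question remains. Where does the step lead? The path has a reaction energy of -21.8 kcal/mol between the minima at the two ends of the path, in electronic energy at B3LYP-D3(BJ)/def2-SVP in the gas phase. The calculation also finds a reaction energy of -32.0 kcal/mol between the minima at the two ends of the path, in electronic energy at ωB97M-V/def2-TZVP//B3LYP-D3(BJ)/def2-SVP in the gas phase.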